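`Fc1cccc(C[C:7][F:5])c1.C1CC1[SiH3:2]`

Let us start at the board with what sits around the reacting atoms: C7 has two neighbours, F5 and a methylene group that leads to a benzene ring with a fluorine atom meta to that methylene, and Si2 carries a ring of three carbons, H2 and two further hydrogens. The drawing reads `Fc1cccc(C[C:7][F:5])c1.C1CC1[SiH3:2]>>Fc1cccc(C[C@H:7]([F:5])[SiH2:2]C2CC2)c1`. Partner A is `[F:5][C:7]Cc1cccc(F)c1`, which bears F5 and C7, and partner B is `[SiH3:2]C1CC1`, which bears Si2 and H2. The step drawn here, read from left to right, is an insertion of a singlet carbene into the Si-H bond of a hydrosilane.

What has to change? Two bonds form, C7-Si2 and C7-H2, and one breaks, Si2-H2. Both new bonds end at C7, so that carbon has four neighbours in the product: F5, the methylene group, silicon and hydrogen. Silicon keeps its ring and its two other hydrogens. That leaves us with several open questions. What does the saddle point look like? Which partner gives electrons to which? How high is the climb, and where does the step end?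

We begin with the geometry. At the reactant end we have Si2-H2 measuring 1.49 Å at the reactant end of the path. The optimised saddle point has lengths of 2.58 Å for C7-Si2 and 1.98 Å for C7-H2 and 1.52 Å for Si2-H2 at the transition state. What motion carries the system across it? We find a single imaginary frequency of 129i cm-1. C7-Si2 makes up 55% of the stretching of the three forming and breaking bonds in the imaginary mode, and C7-H2 makes up 45% of the stretching of the three forming and breaking bonds in the imaginary mode. Si2-H2 makes up 1% of the stretching of the three forming and breaking bonds in the imaginary mode.

Lengths alone leave the progress of each bond open, so we need a common measure. For that count, by bond order is meant the Wiberg bond order in the IAO basis, by charge the IAO charge, at B3LYP-D3(BJ)/def2-SVP. How do the two new bonds compare? The bond order of C7-H2 at the transition state, 0.15, is smaller than that of C7-Si2, 0.21. Does H2 leave silicon at the pace at which it reaches carbon? C7-H2 has made 14% of its change in bond order at the transition state, and Si2-H2 has made 15% of its change in bond order. Si2-H2 and C7-H2 are about equally far along at the transition state. Where between the two ends does this point lie? The three forming and breaking bonds have made 17% of their change in bond order on average at the transition state, and the transition state is early.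

Now the electrons. Two pairings of frontier orbitals are on offer. The gap from the HOMO of partner A to the LUMO of partner B at B3LYP-D3(BJ)/def2-SVP, 7.6 eV, is larger than the gap from the HOMO of partner B to the LUMO of partner A at B3LYP-D3(BJ)/def2-SVP, 5.7 eV. Which way does the charge go? Partner B has given up 0.05 e of charge at the transition state, and partner A has taken up 0.05 e of charge at the transition state.

Energies come next, and what follows is free energy (low modes after Grimme, 1 M) at ωB97M-V/def2-TZVP on geometries from B3LYP-D3(BJ)/def2-SVP in the gas phase, with each barrier counted from the separated molecules, wherever nothing else is named. What does it cost to bend each partner into shape? The electronic distortion energy of partner A at B3LYP-D3(BJ)/def2-SVP in the gas phase, 1.2 kcal/mol, and that of partner B, 2.1 kcal/mol, are about the same. Against that cost stands an electronic interaction energy of -9.3 kcal/mol between the two distorted partners at the transition state at B3LYP-D3(BJ)/def2-SVP in the gas phase. How high is the climb, then? The calculation gives a barrier of 9.1 kcal/mol above the separated molecules, in free energy (low modes after Grimme, 1 M) at ωB97M-V/def2-TZVP//B3LYP-D3(BJ)/def2-SVP in the gas phase. And where does the step end? It ends at a reaction energy of -64.6 kcal/mol between the separate, relaxed molecules of the two sides, in free energy (low modes after Grimme, 1 M) at ωB97M-V/def2-TZVP//B3LYP-D3(BJ)/def2-SVP in the gas phase.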